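How high is the barrier when one aromatic ring swings past its neighbour, and does the answer differ between two molecules? Before any energy, turn to the drawing. Here is `FC(F)([c:1]1[n:8]([c:4](cc1C(=O)O)[CH3:5])-[c:3]1[cH:2]ccc[c:6]1C)F`, molecule A, a pyrrole ring carrying a carboxylic acid group and bound through its nitrogen to a benzene ring. Beside it stands `c1(CO)ccc(cc1OC)-c1cc[cH:13][c:16]([c:18]1[CH3:15])-[c:14]1[c:10](c(-c2ccc(c(c2)OC)CO)cc[cH:11]1)[CH3:12]`, molecule B, a chain of four benzene rings whose two outer rings each carry a methoxy group and a hydroxymethyl group. In each the step is the passage of two linked aromatic rings through one plane. What is alike at the moving part? Each end of the axis is a ring atom with a neighbour on either side, and both drawings place groups on those neighbours. What differs there? Molecule A joins nitrogen N8 of a pyrrole ring to carbon C3 of a benzene ring, while molecule B joins carbon C16 to carbon C14 between two benzene rings. Both energies and geometries rest on OrbMol v2 (a neural network potential). Take the first drawing now and follow it through the turn.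

What stands around the axis? Next to the axis of molecule A, C1 bears a trifluoromethyl group, C4 bears a methyl group, C2 bears a hydrogen and C6 bears a methyl group. Which edges meet on the way through? At the top C4 of molecule A faces C2 and C1 faces C6. Which atoms come nearest? On the edge where C4 of molecule A faces C2, the closest contact at the top is H5···H2 at 1.94 Å. How far does the axis turn? At the outset the twist about N8-C3 of molecule A is about 85°, at the top 17°, at the finish about 80°. Gas-phase electronic energy is meant, measured from the starting minimum. What does the passage cost? The calculation gives a 38.6 kcal/mol barrier for molecule A. A single starting conformer stands behind each barrier. Where does the turn leave you? The end minus the start of molecule A is 0.0 kcal/mol, too little to call one the lower. The potential imitates ωB97M-V/def2-TZVPD.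

Now go to the second drawing and ask the same questions in the same order. What stands around this axis? Next to the axis of molecule B, C10 bears a methyl group, C11 bears a hydrogen, C18 bears a methyl group and C13 bears a hydrogen. Which edges meet here? Going through the plane brings C18 of molecule B past C11 and C13 past C10. Which atoms meet on each edge? Where C18 of molecule B passes C11, H15···H11 closes to 1.92 Å at the top. On the edge where C13 of molecule B faces C10, the closest contact at the top is H13···H12 at 1.92 Å. How far does this axis turn? At the outset the angle between the two ring planes of molecule B is about 75°, at the top 1°, at the finish about 75°. At the top the torsion C18-C16-C14-C10 of molecule B comes to 180°. What happens to the axis bond itself? At the outset C16-C14 of molecule B is 1.49 Å, at the top 1.51 Å, at the finish 1.49 Å. And the angle at its end? The angle C16-C14-C10 of molecule B is 122° at the outset, 125° at the top and 121° at the finish. What is the price of this passage? You pay a climb of 21.5 kcal/mol to the saddle point for molecule B. Where does this turn leave you? The end minus the start of molecule B comes to 0.2 kcal/mol, and the two count as level. Each molecule has one computed saddle point here, and others may exist. Now set the two results side by side. Molecule B passes over a barrier 17.1 kcal/mol lower than that of molecule A. Then look again at the two drawings, with their different rings and their different groups. These are different molecules, so a gap in barrier need not come from the axis alone.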